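Look first at what sits on the reacting atoms in `[CH:8]#[N+:6][NH-:5].CC(=O)c1ccc([C:9]#[CH:7])cc1>>CC(=O)c1ccc(-[c:9]2[cH:8][n:6][nH:5][cH:7]2)cc1`. In the small partner, C8 and N5 each carry one hydrogen and nothing else, and N6 stands between them with a formal plus charge against the formal minus on N5. In the other partner, C7 is the end of the triple bond and carries one hydrogen. Its neighbour C9 carries the benzene ring, with the acetyl group at the para position of that ring.

As drawn, from left to right, this step is a 1,3-dipolar cycloaddition of a nitrile imine to an alkyne.

The new bonds are C8-C9 and N5-C7. The product as drawn holds a five-membered ring, and the acetyl-bearing ring stays attached at C9.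

The forecaster reasoned that this bare dipole would be very reactive. It thought that the acetyl group would pull electron density out of the triple bond. It reasoned that this pull would help keep the barrier low. The forecaster judged that joining C8 to the substituted carbon C9 would be slightly less favourable than the other pairing. The reaction energy should be strongly negative, the forecaster argued, because two weak pi bonds would be traded for two new ring bonds. It also thought that the high energy of the dipole and the stabilised new ring would push the same way.

How high is the climb to the saddle point? To put a figure on it, energies are given in electronic energy at ωB97M-V/def2-TZVP//B3LYP-D3(BJ)/def2-SVP in the gas phase and a barrier is counted from the separated molecules, unless something else is named. The calculation finds a barrier that comes to 9.3 kcal/mol above the separated molecules, in electronic energy at ωB97M-V/def2-TZVP//B3LYP-D3(BJ)/def2-SVP in the gas phase.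

On that climb, the blind forecast of 9.0 kcal/mol for the barrier in electronic energy above the separated molecules at ωB97M-V/def2-TZVP//B3LYP-D3(BJ)/def2-SVP in the gas phase came out 0.3 kcal/mol too low, which counts as a hit.

The same structures can be handed to other methods, and on the geometries optimised at B3LYP-D3(BJ)/def2-SVP, the saddle point's and those of the minima on both sides, the barrier in electronic energy above the separated molecules in the gas phase comes to 6.8 kcal/mol at B3LYP-D3(BJ)/def2-SVP, 8.0 kcal/mol at M06-2X/6-31G(d), 10.8 kcal/mol at M06-2X/def2-TZVP, 5.8 kcal/mol at PBE0-D3(BJ)/def2-SVP and 9.3 kcal/mol at ωB97M-V/def2-TZVP.

Each of these can be held against the method that made the geometries. Going from B3LYP-D3(BJ)/def2-SVP to M06-2X/6-31G(d)//B3LYP-D3(BJ)/def2-SVP, in electronic energy in the gas phase, raises the barrier, counted from the separated molecules, by 1.2 kcal/mol. In the same way, going from B3LYP-D3(BJ)/def2-SVP to M06-2X/def2-TZVP//B3LYP-D3(BJ)/def2-SVP, in electronic energy in the gas phase, raises the barrier, counted from the separated molecules, by 4.0 kcal/mol. The third comparison runs alike: going from B3LYP-D3(BJ)/def2-SVP to PBE0-D3(BJ)/def2-SVP//B3LYP-D3(BJ)/def2-SVP, in electronic energy in the gas phase, moves the barrier, counted from the separated molecules, by 1.0 kcal/mol: the two values count as about the same.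

The surrounding medium comes last, with two models for each of two solvents. Going from the gas phase to a conductor-like polarizable continuum model of acetonitrile at B3LYP-D3(BJ)/def2-SVP, in electronic energy, raises the barrier, counted from the separated molecules, by 2.0 kcal/mol. The second model of that solvent gives its own shift: going from the gas phase to the SMD (solvation model based on density) continuum model of acetonitrile at B3LYP-D3(BJ)/def2-SVP, in electronic energy, raises the barrier, counted from the separated molecules, by 1.2 kcal/mol. The other solvent comes next: going from the gas phase to a conductor-like polarizable continuum model of toluene at B3LYP-D3(BJ)/def2-SVP, in electronic energy, raises the barrier, counted from the separated molecules, by 1.1 kcal/mol. Its second model closes the set: going from the gas phase to the SMD (solvation model based on density) continuum model of toluene at B3LYP-D3(BJ)/def2-SVP, in electronic energy, moves the barrier, counted from the separated molecules, by 0.5 kcal/mol: the two values count as about the same.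

From the saddle point the step runs on to `CC(=O)c1ccc(-[c:9]2[cH:8][n:6][nH:5][cH:7]2)cc1`, the ring with its aryl group on C9.

The path ends with a reaction energy that comes to -107.7 kcal/mol between the minima at the two ends of the path, in electronic energy at ωB97M-V/def2-TZVP//B3LYP-D3(BJ)/def2-SVP in the gas phase. The calculation also has a reaction energy that comes to -104.8 kcal/mol between the minima at the two ends of the path, in electronic energy at B3LYP-D3(BJ)/def2-SVP in the gas phase. Then comes a reaction energy that comes to -111.0 kcal/mol between the separate, relaxed molecules of the two sides, in electronic energy at ωB97M-V/def2-TZVP//B3LYP-D3(BJ)/def2-SVP in the gas phase. The blind forecast of -88.0 kcal/mol for the reaction energy in electronic energy between the separate, relaxed molecules of the two sides at ωB97M-V/def2-TZVP//B3LYP-D3(BJ)/def2-SVP in the gas phase came out 23.0 kcal/mol too high.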